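For the step `c1ccc([CH:9]=[N+:6]=[N-:2])cc1.CN(C)[C:1]#[N:3]>>CN(C)[C:1]1=[N:3][N:2]=[N:6][C@H:9]1c1ccccc1`, which bonds change, where does the transition state lie and how high is the barrier?

C9-C1 and N2-N3 have to form, and neither exists in the reactants. No bond is drawn as breaking; C9-N6 drops to a single bond and C1-N3 drops to a double bond. The step drawn here, read from left to right, is a 1,3-dipolar cycloaddition of a diazo compound to a nitrile. Partner A is `[N-:2]=[N+:6]=[CH:9]c1ccccc1`, which bears N2, N6 and C9, and partner B is `CN(C)[C:1]#[N:3]`, which bears C1 and N3. Each new bond joins an end of partner A to an end of partner B: C9 meets C1, and N2 meets N3. C9 carries a phenyl ring and a hydrogen, and C1 carries the dimethylamino group. The drawn product contains a five-membered ring.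

Three questions remain: how far have the new bonds come at the saddle point, which partner gives up electrons, and what does bending each partner cost?

The optimised structure has C9-C1 at 2.11 Å and N2-N3 at 2.21 Å at the transition state. The closed ring has C9-C1 measuring 1.51 Å at the product end of the path and N2-N3 measuring 1.40 Å. The charges are IAO charges and the bond orders are of Wiberg's kind, in the IAO basis, at B3LYP-D3(BJ)/def2-SVP. The bond order of N2-N3 at the transition state, 0.29, is smaller than that of C9-C1, 0.38. C9-C1 has covered 39% of the way to its product bond order at the transition state, and N2-N3 has covered 26% of the way to its product bond order. The two forming bonds have made 33% of their change in bond order on average, and the transition state is early. The bonds already present in the partners stand at a C9-N6 bond order of 1.17 at the transition state, a C1-N3 bond order of 2.33 and an N2-N6 bond order of 2.36. The path has a single stage, and its saddle point has a single imaginary frequency of 400i cm-1. How is the motion in that mode shared between the forming bonds? C9-C1 makes up 68% of the stretching of the two forming bonds in the imaginary mode, and N2-N3 makes up 32% of the stretching of the two forming bonds in the imaginary mode.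

Now the direction of electron flow. Partner A has given up 0.17 e of charge at the transition state, and partner B has taken up 0.17 e of charge at the transition state.

The energies come next, and what follows is electronic energy with zero-point energy at ωB97M-V/def2-TZVP on geometries from B3LYP-D3(BJ)/def2-SVP in the gas phase wherever nothing else is named, with each barrier counted from the separated molecules. How high is the barrier? The calculation gives a barrier in electronic energy with zero-point energy above the separated molecules at ωB97M-V/def2-TZVP//B3LYP-D3(BJ)/def2-SVP in the gas phase that comes to 23.9 kcal/mol. What does bending each partner cost? The electronic distortion energy of partner B at B3LYP-D3(BJ)/def2-SVP in the gas phase, 16.7 kcal/mol, is smaller than that of partner A, 22.5 kcal/mol. In the breakdown of the barrier, the 22.5 kcal/mol of electronic energy to distort partner A, the 16.7 kcal/mol of electronic energy to distort partner B and the electronic interaction energy of -19.5 kcal/mol between them add up to the barrier of 19.7 kcal/mol in electronic energy above the separated molecules at B3LYP-D3(BJ)/def2-SVP in the gas phase.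

Where does the step end? For the whole step, the computed result is a reaction energy in electronic energy with zero-point energy between the separate, relaxed molecules of the two sides at ωB97M-V/def2-TZVP//B3LYP-D3(BJ)/def2-SVP in the gas phase that comes to -20.1 kcal/mol.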